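How high is the barrier of this step, and what margin do I keep on a further step of its kind?

Let us begin with the groups on the reacting atoms, which you can read straight from the drawn reaction: `C[CH2:9][CH:2](O)[NH:8][CH:3](C)C>>C[C:3](C)=[NH+:8][CH-:2]O.C[CH3:9]`.

A carbon-hydrogen bond forms, a carbon-carbon bond breaks, a carbon-hydrogen bond breaks and a carbon-nitrogen single bond becomes a double bond: this pattern the step shares with the other members of its class, steps that start from one molecule, all from two public data sets, all recomputed at one level.

In the steps of one class the same bonds change and the same ones share an atom; the members have at most 10 non-hydrogen atoms.

The reactant `C[CH2:9][CH:2](O)[NH:8][CH:3](C)C` is one open chain, and its nitrogen N8 carries one hydrogen and links two carbons. On one side of N8 stands C2, which bears a hydroxyl group, one hydrogen and an ethyl group whose methylene carbon is C9. On the other side stands C3, which bears two methyl groups and the hydrogen H3. C9 and H3 start on different carbons, and the chain between them runs through C2, N8 and C3.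

In the step, H3 leaves C3 and ends on C9: C9-H3 forms and C3-H3 breaks. C2-C9 breaks in the same step, and C3-N8 rises to a double bond. One molecule gives two. The former ethyl group and H3 make up ethane, `CC`. The other product, `C[C:3](C)=[NH+:8][CH-:2]O`, carries a formal positive charge on N8 and a formal negative charge on C2, which now bears the hydroxyl group and one hydrogen, while C3 bears its two methyl groups and N8.

One level throughout, B3LYP-D3(BJ)/def2-SVP, geometries and harmonic frequencies included; 298.15 K, an ideal gas at 1 atm; in this class one molecule passes through the saddle point; each barrier is taken from the minimum at the reactant end of the path.

To the electronic barrier are added the changes in zero-point energy and thermal enthalpy and the entropy term, which is minus the temperature times the change in entropy.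

In free energy the barrier of this step reads 69.0 kcal/mol, in electronic energy 75.7 kcal/mol: they differ by the correction, -6.7 kcal/mol.

A lone molecule gives up neither its translation nor much of its rotation on the way up, so the entropy term stays small: -1.2 kcal/mol.

Counted over 69 of the class's steps, the correction has a median of -6.3 kcal/mol; the middle four fifths reach from -7.3 kcal/mol to -4.1 kcal/mol; the step told here lies inside that range.

A margin of 2.2 kcal/mol around the electronic barrier less 6.3 kcal/mol took in at least four in five of these steps: keep it for a further step.

Here: 69.4 kcal/mol with the median correction, 69.0 kcal/mol by the calculation: 0.4 kcal/mol apart, inside the margin. B3LYP-D3(BJ)/def2-SVP puts this step's electronic barrier too low: on the same geometries ωB97M-V/def2-TZVP gives 85.2 kcal/mol.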